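The ring of atoms in which the bonds change can be read from the labels of `COC(=O)C[N:9]=[N+:3]=[N-:6].C/[CH:2]=[CH:5]/C=O>>COC(=O)C[N:9]1[N:3]=[N:6][C@H:2](C)[C@H:5]1C=O`. Five atoms make that ring: N9, N3 and N6 of the azide, and C2 and C5 of the alkene. N9 carries the methylene group with the ester group, C5 carries the aldehyde group, and C2 carries the methyl group. Across the arrow, N9-C5 and N6-C2 form as new bonds, C5-C2 drops to a single bond, and N9-N3 drops to a single bond. The step drawn here, read from left to right, is a 1,3-dipolar cycloaddition of an azide to an alkene.

How high is the barrier of this step, and what exactly has to be specified before that question has one answer? Which kind of energy is meant, which level, which medium? As a convention for what comes, energies are given in electronic energy at ωB97M-V/def2-TZVP//B3LYP-D3(BJ)/def2-SVP in the gas phase and a barrier is counted from the separated molecules, unless something else is named. The starting figure for this saddle point is a barrier that comes to 16.9 kcal/mol above the separated molecules, in electronic energy at ωB97M-V/def2-TZVP//B3LYP-D3(BJ)/def2-SVP in the gas phase.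

What do the vibrations add? Zero-point energy comes in with a barrier that comes to 18.3 kcal/mol above the separated molecules, in electronic energy with zero-point energy at ωB97M-V/def2-TZVP//B3LYP-D3(BJ)/def2-SVP in the gas phase. The enthalpy of activation is the enthalpy of the saddle point minus that of the starting point, with zero-point and thermal energy added to the electronic energy. For this step, the calculation has a barrier that comes to 17.6 kcal/mol above the separated molecules, in enthalpy at ωB97M-V/def2-TZVP//B3LYP-D3(BJ)/def2-SVP in the gas phase. And what of free energy? Here the figure is a barrier that comes to 31.7 kcal/mol above the separated molecules, in free energy (harmonic, 1 atm) at ωB97M-V/def2-TZVP//B3LYP-D3(BJ)/def2-SVP in the gas phase. Does the handling of the low modes matter? Handled after Grimme, they give a barrier that comes to 32.2 kcal/mol above the separated molecules, in free energy (low modes after Grimme, 1 atm) at ωB97M-V/def2-TZVP//B3LYP-D3(BJ)/def2-SVP in the gas phase. What does the standard state do? The harmonic treatment then gives a barrier that comes to 29.8 kcal/mol above the separated molecules, in free energy (harmonic, 1 M) at ωB97M-V/def2-TZVP//B3LYP-D3(BJ)/def2-SVP in the gas phase. With both choices made, the step has a barrier that comes to 30.3 kcal/mol above the separated molecules, in free energy (low modes after Grimme, 1 M) at ωB97M-V/def2-TZVP//B3LYP-D3(BJ)/def2-SVP in the gas phase.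

Is the electronic energy itself tied to one method? The structures can stay as they are while the energy is evaluated anew, and with the saddle point and the minima on both sides kept as optimised at B3LYP-D3(BJ)/def2-SVP, the barrier in electronic energy above the separated molecules in the gas phase comes to 10.4 kcal/mol at B3LYP-D3(BJ)/def2-SVP, 14.5 kcal/mol at PBE0-D3(BJ)/def2-TZVP, 19.9 kcal/mol at ωB97X-D/def2-TZVP and 16.9 kcal/mol at ωB97M-V/def2-TZVP. Measured against the level of the geometry, going from B3LYP-D3(BJ)/def2-SVP to PBE0-D3(BJ)/def2-TZVP//B3LYP-D3(BJ)/def2-SVP, in electronic energy in the gas phase, raises the barrier, counted from the separated molecules, by 4.1 kcal/mol. On the same reckoning, going from B3LYP-D3(BJ)/def2-SVP to ωB97X-D/def2-TZVP//B3LYP-D3(BJ)/def2-SVP, in electronic energy in the gas phase, raises the barrier, counted from the separated molecules, by 9.5 kcal/mol.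

What remains to ask is what a surrounding medium does to the barrier. Four continuum models answer this. One case reads as follows in the calculation: at B3LYP-D3(BJ)/def2-SVP, in electronic energy, a conductor-like polarizable continuum model of acetonitrile in place of the gas phase raises the barrier, counted from the separated molecules, by 3.5 kcal/mol. Beside it, at B3LYP-D3(BJ)/def2-SVP, in electronic energy, the SMD (solvation model based on density) continuum model of acetonitrile in place of the gas phase raises the barrier, counted from the separated molecules, by 2.2 kcal/mol. Next, at B3LYP-D3(BJ)/def2-SVP, in electronic energy, a conductor-like polarizable continuum model of toluene in place of the gas phase raises the barrier, counted from the separated molecules, by 1.9 kcal/mol. Finally, at B3LYP-D3(BJ)/def2-SVP, in electronic energy, the SMD (solvation model based on density) continuum model of toluene in place of the gas phase moves the barrier, counted from the separated molecules, by 0.7 kcal/mol: the two values count as about the same.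

Where does the step lead? It leads to the ring of `COC(=O)CN1N=N[C@H](C)[C@H]1C=O`. The step has a reaction energy of -14.3 kcal/mol between the minima at the two ends of the path, in electronic energy at B3LYP-D3(BJ)/def2-SVP in the gas phase. The step also has a reaction energy of -20.3 kcal/mol between the minima at the two ends of the path, in electronic energy at ωB97M-V/def2-TZVP//B3LYP-D3(BJ)/def2-SVP in the gas phase.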